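`CS(=O)(=O)[N:2]=[N+:1]=[N-:6].CN(C)C(=O)[CH:3]=[CH2:8]`

The ring in which the bonds change has five atoms at the transition state, N2, N1 and N6 of the azide and C3 and C8 of the alkene, and it is set up in the reaction `CS(=O)(=O)[N:2]=[N+:1]=[N-:6].CN(C)C(=O)[CH:3]=[CH2:8]>>CN(C)C(=O)[C@H:3]1[N:2](S(C)(=O)=O)[N:1]=[N:6][CH2:8]1`. As drawn, from left to right, this step is a 1,3-dipolar cycloaddition of an azide to an alkene. N2 carries the methanesulfonyl group, C3 carries the dimethylamide group, and C8 is the methylene end of the alkene. Two bonds must form, N2-C3 and N6-C8, while C3-C8 drops to a single bond and N2-N1 drops to a single bond. At the transition state the non-reacting carbonyl group on C3 is s-cis: its oxygen lies on the same side of its bond to C3 as the double bond C3-C8.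

How high is the barrier of this step? Is that height one number, or does it move when bare electronic energy gives way to enthalpy or free energy? What do the treatment of low modes and the standard state do, and where does the figure stand when other levels of theory are applied to the same geometries?

A first figure needs a convention: energies are given in electronic energy at ωB97M-V/def2-TZVP//B3LYP-D3(BJ)/def2-SVP in the gas phase and a barrier is counted from the separated molecules, unless something else is named. On that footing, the calculation finds a 12.7 kcal/mol barrier above the separated molecules, in electronic energy at ωB97M-V/def2-TZVP//B3LYP-D3(BJ)/def2-SVP in the gas phase.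

The next kind of energy brings a 14.6 kcal/mol barrier above the separated molecules, in electronic energy with zero-point energy at ωB97M-V/def2-TZVP//B3LYP-D3(BJ)/def2-SVP in the gas phase. Taken as a shift, at B3LYP-D3(BJ)/def2-SVP in the gas phase, electronic energy with zero-point energy in place of electronic energy raises the barrier, counted from the separated molecules, by 1.9 kcal/mol. The enthalpy of activation is the enthalpy of the transition state minus that of the reactants: the electronic energy difference with zero-point energy, thermal energy and the pressure-volume term included. The step then carries a 13.6 kcal/mol barrier above the separated molecules, in enthalpy at ωB97M-V/def2-TZVP//B3LYP-D3(BJ)/def2-SVP in the gas phase. As a shift, at B3LYP-D3(BJ)/def2-SVP in the gas phase, enthalpy in place of electronic energy moves the barrier, counted from the separated molecules, by 0.9 kcal/mol: the two values count as about the same.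

Free energy is the next kind, and here the calculation arrives at a 29.7 kcal/mol barrier above the separated molecules, in free energy (harmonic, 1 atm) at ωB97M-V/def2-TZVP//B3LYP-D3(BJ)/def2-SVP in the gas phase. The corresponding shift is plain: at B3LYP-D3(BJ)/def2-SVP in the gas phase, free energy (harmonic, 1 atm) in place of electronic energy raises the barrier, counted from the separated molecules, by 17.0 kcal/mol. The treatment of low modes comes next, with a 29.4 kcal/mol barrier above the separated molecules, in free energy (low modes after Grimme, 1 atm) at ωB97M-V/def2-TZVP//B3LYP-D3(BJ)/def2-SVP in the gas phase. For the same change taken as a shift, at B3LYP-D3(BJ)/def2-SVP in the gas phase, free energy (low modes after Grimme, 1 atm) in place of electronic energy raises the barrier, counted from the separated molecules, by 16.7 kcal/mol. A change of standard state, with the harmonic treatment, brings a 27.8 kcal/mol barrier above the separated molecules, in free energy (harmonic, 1 M) at ωB97M-V/def2-TZVP//B3LYP-D3(BJ)/def2-SVP in the gas phase. Seen as a shift, at B3LYP-D3(BJ)/def2-SVP in the gas phase, free energy (harmonic, 1 M) in place of electronic energy raises the barrier, counted from the separated molecules, by 15.1 kcal/mol. The same standard state with the low-mode treatment yields a 27.5 kcal/mol barrier above the separated molecules, in free energy (low modes after Grimme, 1 M) at ωB97M-V/def2-TZVP//B3LYP-D3(BJ)/def2-SVP in the gas phase. In shift form, at B3LYP-D3(BJ)/def2-SVP in the gas phase, free energy (low modes after Grimme, 1 M) in place of electronic energy raises the barrier, counted from the separated molecules, by 14.8 kcal/mol.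

The geometries can stay fixed while the level of theory changes. Level after level on the same structures (the saddle point and the minima on both sides, from B3LYP-D3(BJ)/def2-SVP), the barrier in electronic energy above the separated molecules in the gas phase reads 3.8 kcal/mol at B3LYP-D3(BJ)/def2-SVP, 9.8 kcal/mol at B3LYP-D3(BJ)/def2-TZVP, 4.4 kcal/mol at PBE0-D3(BJ)/def2-SVP, 10.7 kcal/mol at ωB97X-D/6-311+G(d,p) and 12.7 kcal/mol at ωB97M-V/def2-TZVP. Each of the other levels can be set against the level of the geometry itself. For the first pairing, in electronic energy in the gas phase, the change from B3LYP-D3(BJ)/def2-SVP to B3LYP-D3(BJ)/def2-TZVP//B3LYP-D3(BJ)/def2-SVP raises the barrier, counted from the separated molecules, by 6.0 kcal/mol. In a second pairing, in electronic energy in the gas phase, the change from B3LYP-D3(BJ)/def2-SVP to PBE0-D3(BJ)/def2-SVP//B3LYP-D3(BJ)/def2-SVP moves the barrier, counted from the separated molecules, by 0.6 kcal/mol: the two values count as about the same. In a third, in electronic energy in the gas phase, the change from B3LYP-D3(BJ)/def2-SVP to ωB97X-D/6-311+G(d,p)//B3LYP-D3(BJ)/def2-SVP raises the barrier, counted from the separated molecules, by 6.9 kcal/mol.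

The drawn product `CN(C)C(=O)[C@@H]1CN=NN1S(C)(=O)=O` is a five-membered ring holding three nitrogen atoms. The step shows a reaction energy that comes to -17.3 kcal/mol between the minima at the two ends of the path, in electronic energy at B3LYP-D3(BJ)/def2-SVP in the gas phase. It also shows a reaction energy that comes to -22.6 kcal/mol between the minima at the two ends of the path, in electronic energy at ωB97M-V/def2-TZVP//B3LYP-D3(BJ)/def2-SVP in the gas phase.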